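Let me start with the drawing, atom by atom: `O=[C:9]=[CH:4]Br.C[Si](C)(C)CC[CH:5]=[O:8]>>C[Si](C)(C)CC[C@H:5]1[C@H:4](Br)[C:9](=O)[O:8]1`. On the left stand two molecules. In the molecule with the bromine, C9 sits between a terminal oxygen and C4, with a double bond to each. C4 carries the bromine and one hydrogen. In the other molecule, C5 is an aldehyde carbon: it carries one hydrogen, a double bond to O8, and a chain. That chain runs through two methylene groups to a silicon atom with three methyl groups on it. The silicon and the methylene groups are drawn alike on both sides.

On the right, C4 is bonded to C5, and C9 is bonded to O8. The product holds a four-membered ring. Its members are C4, C5, O8 and C9. Two bonds form: C4-C5 and C9-O8. C4-C9 drops to a single bond, and C5-O8 drops to a single bond. The bromine stays on C4, the chain stays on C5, and C9 keeps its outer oxygen as a carbonyl oxygen. C9 has two neighbours on the left and three on the right. C4 now carries four groups: the bromine, its hydrogen, C5 and C9.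

The step drawn here, read from left to right, is a [2+2] cycloaddition of a ketene with a carbonyl compound to a beta-lactone.

The path runs in one stage.

Now I fix my terms for the numbers: unless something else is named, an energy here is an electronic energy at B3LYP-D3(BJ)/def2-SVP in the gas phase, and a barrier is counted from the complex of the two partners. For the bonds, bond orders are Wiberg bond orders in the IAO basis.

I look at the two pairs of atoms that must join, C4 with C5 and C9 with O8. 1% into the stretch of the path in which the bonds change, the electronic energy at B3LYP-D3(BJ)/def2-SVP in the gas phase stands at 8.8 kcal/mol above the complex of the two partners; C4-C5 is 2.73 Å long (bond order 0.03), C9-O8 is 2.27 Å long (0.08).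

Where does the transition state lie? The transition state comes at 32% of the stretch of the path in which the bonds change.

How high is the climb to that point? In the calculation it comes out as a 19.2 kcal/mol barrier in electronic energy above the complex of the two partners at B3LYP-D3(BJ)/def2-SVP in the gas phase. Beside it stands a 21.5 kcal/mol barrier in electronic energy above the complex of the two partners at ωB97M-V/def2-TZVP//B3LYP-D3(BJ)/def2-SVP in the gas phase.

How far have the two forming bonds come at that point? The two forming bonds have made 37% of their change in bond order at the transition state, on average: by that measure (under 40% early, over 60% late) it is early; where it lies on the way, in per cent of the stretch, is another measure.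

Now I go past the saddle point. The atoms to watch are still C4, C5, C9 and O8. C4-C5 and C9-O8 are the two bonds I read again. 99% into the stretch of the path in which the bonds change, the electronic energy at B3LYP-D3(BJ)/def2-SVP in the gas phase stands at 14.0 kcal/mol below the complex of the two partners; C4-C5 is 1.61 Å long (bond order 0.94), C9-O8 is 1.38 Å long (0.99).

The point at 99% of that stretch is not the path's end: its energy stands 16.0 kcal/mol above the minimum at the product end of the path. The calculation has a reaction energy in electronic energy between the minima at the two ends of the path at B3LYP-D3(BJ)/def2-SVP in the gas phase that comes to -30.0 kcal/mol.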